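`O=[N+]([O-])c1cccc(/[CH:3]=[S+:6]/[O-:8])c1.FC(F)(F)[C:9]#[CH:1]`

Five atoms make up the ring in which the bonds change: C3, S6 and O8 from one molecule, C1 and C9 from the other. The three-atom unit C3, S6, O8 belongs to `O=[N+]([O-])c1cccc(/[CH:3]=[S+:6]/[O-:8])c1`. Its C3 carries one hydrogen and a benzene ring and is doubly bonded to S6, and S6 bears O8. As drawn, S6 has a formal positive charge and O8 a formal negative one, and the benzene ring stands trans to O8 across the C3-S6 double bond. A nitro group sits on the benzene ring, meta to the ring carbon that bears C3. The partner is `FC(F)(F)[C:9]#[CH:1]`, a terminal alkyne: C1 carries the hydrogen, C9 carries the trifluoromethyl group, and a triple bond joins the two.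

In the reaction, the two ends of the three-atom unit attach to the two ends of the triple bond. C3-C9 forms, joining the carbon with the benzene ring to the carbon with the trifluoromethyl group, and O8-C1 forms, joining the oxygen to the carbon with the hydrogen. In the same step, C3-S6 drops to a single bond and C9-C1 drops to a double bond. S6-O8 is drawn as a single bond on both sides of the reaction.

The product is `O=[N+]([O-])c1cccc([C@@H:3]2[S:6][O:8][CH:1]=[C:9]2C(F)(F)F)c1`, with a five-membered ring of one sulfur, one oxygen and three carbons. Going round it, the order is C3, S6, O8, C1, C9, and back to C3. The formal charges on S6 and O8 are gone. C3 is now a saturated ring carbon and a stereocentre, drawn as one configuration, and it keeps its hydrogen and the benzene ring with the nitro group, which lies outside the new ring. C9 keeps the trifluoromethyl group and C1 keeps its hydrogen, and these two carbons are the ends of the ring's one double bond.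

A card of this reaction's class is counted over 49 reactions that we have computed ourselves, each with a path that joins its two ends; each is, as drawn, a 1,3-dipolar cycloaddition of a sulfine (a thiocarbonyl oxide) to an alkyne; all of them are computed here along the path that bonds the substituted carbon of the alkyne to the carbon end of the dipole, and vary in the group trans to the oxygen on the thiocarbonyl S-oxide's hydrogen-bearing carbon and in the group on the triple bond; the same holds of this reaction, which is not one of them. A barrier counts from the separated molecules; all energies are electronic, at ωB97M-V/def2-TZVP//B3LYP-D3(BJ)/def2-SVP in the gas phase. The card's barriers have a median of 16.8 kcal/mol, which is the card's estimate for this reaction; eight of ten lie between 14.8 kcal/mol and 23.4 kcal/mol. The card's test on itself: each member is left out in turn and given the median of the others; the mean absolute error is 2.6 kcal/mol, and 53% of the estimates lie within two kcal/mol. Calculated, this reaction's barrier is 14.6 kcal/mol. Against the card's middle eight tenths this barrier lies under the span's lower end. At 2.2 kcal/mol too high, the estimate's miss is about as large as the card's mean error of 2.6 kcal/mol. At the saddle point, for C3-C9 the card's middle eight tenths run from 2.29 Å to 2.43 Å; the median of all, 2.35 Å, is the estimate; the calculated length, 2.33 Å, lies 0.02 Å from it; for O8-C1 the card's middle eight tenths run from 1.92 Å to 2.09 Å; the median of all, 2.02 Å, is the estimate; the calculated length, 2.03 Å, lies 0.01 Å from it. Of the two forming bonds, estimate and calculation have the same one as the longer: C3-C9. The saddle point is early, judged by how far the bond changes have come.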